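`C[C:3](=O)[O:4]/[CH:1]=[CH:5]\[CH:7]=[N:9]\c1ccccc1>>C[C:3](=O)[N:9](c1ccccc1)/[CH:7]=[CH:5]\[CH:1]=[O:4]`

`C[C:3](=O)[O:4]/[CH:1]=[CH:5]\[CH:7]=[N:9]\c1ccc(C(F)(F)F)cc1>>C[C:3](=O)[N:9](c1ccc(C(F)(F)F)cc1)/[CH:7]=[CH:5]\[CH:1]=[O:4]`

The pair shown is made of two reactions of a single class: from left to right as drawn, a 1,5-shift of an acyl group from oxygen to nitrogen each time.

One thing separates the two drawings: the hydrogen member carries a hydrogen on its aryl ring at the spot where the trifluoromethyl member carries a trifluoromethyl group. On the left-hand side of each reaction stands an open chain. An acetyl group, with C3 as its carbonyl carbon, sits on the oxygen O4; O4 is bound to C1; C1 and C5 share a double bond; C5 is joined to C7; and C7 has a double bond to the imine nitrogen N9, which bears the aryl ring. On the right-hand side the acetyl group sits on N9, and the chain ends in an aldehyde at C1. In both reactions the new bond is N9-C3, and O4-C3 is lost. C1-O4 rises to a double bond, and so does C7-C5. N9-C7 drops to a single bond, and so does C5-C1. Neither on one of these atoms nor next to one, the changed group sits on both sides at the ring carbon opposite the one bound to N9.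

Both reaction energies are defined alike: the difference between the reactant and the product, each at its lowest located minimum, with the left-hand side subtracted; reactants and products keep their gas-phase structures, and the solvent model is applied to these in a single-point calculation; neither the kind of energy nor the level changes: each number is an electronic reaction energy at B3LYP-D3(BJ)/def2-SVP; lower means further towards the negative; at 1.0 kcal/mol or less apart, two reaction energies are too close to call.

In the gas phase, -2.5 kcal/mol is computed as the reaction energy of the hydrogen member, -0.9 kcal/mol as that of the trifluoromethyl member: a difference of 1.6 kcal/mol, and the hydrogen member lies lower.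

In a conductor-like polarizable continuum model of acetonitrile the reaction energy of the hydrogen member is -6.4 kcal/mol and that of the trifluoromethyl member -5.0 kcal/mol: the hydrogen member is lower in reaction energy by 1.4 kcal/mol.

Subtracting the hydrogen member's reaction energy from the trifluoromethyl member's gives the energy of a formal exchange: the trifluoromethyl member's reaction forwards, the hydrogen member's backwards.

From the gas phase to the conductor-like model of acetonitrile, -3.9 kcal/mol is the shift of the hydrogen member's reaction energy and -4.1 kcal/mol that of the trifluoromethyl member's; the difference was +1.6 kcal/mol and becomes +1.4 kcal/mol: a change of 0.2 kcal/mol.

Within the class (168 counted pairs from 147 reactions), the median shift of a reaction energy is 2.0 kcal/mol in size, the median change of a difference 1.1 kcal/mol; eight in ten differences change by 2.2 kcal/mol or less; of 107 pairs with a lower member in the gas phase, that member is still the lower in the conductor-like model of acetonitrile in 82, the other one in 2, and the call is too close in 23; this pair is part of that count.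

Given a further pair from this class, the difference in the conductor-like model of acetonitrile can be put equal to the one in the gas phase, a rule that is off by 2.2 kcal/mol or less eight times out of ten; the lower member stays the lower in 82 of 107 pairs that can be ranked; single reaction energies are shifted more, but less than twice as much: 2.0 kcal/mol against 1.1 kcal/mol in the median; the accuracy of the continuum model is not what these counts test.

For this pair the rule is off by 0.2 kcal/mol, a miss within the 2.2 kcal/mol that covers eight pairs in ten; and the hydrogen member keeps the lower reaction energy from the gas phase to the conductor-like model of acetonitrile.

How often such an estimate holds was counted on some computed cases of the class; for further cases it may hold less often.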